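Let us put on the board what the forecaster could see: the drawn structures, the bonds that change, the level and the medium. What it could not see is any number from the calculation. We write the step out: `C[n:8]1[n:6][c:3](-c2cccc(F)c2)[o:7][c:1]1=O>>C[N-:8][N+:6]#[C:3]c1cccc(F)c1.O=[C:1]=[O:7]`. The step drawn here, read from left to right, is a loss of carbon dioxide from a 1,3,4-oxadiazol-2(3H)-one to a nitrile imine.

On the left stands a five-membered ring of C1, N8, N6, C3 and O7. C1 also bears a carbonyl oxygen, N8 a methyl group and C3 a fluorinated phenyl ring. The drawing breaks two ring bonds, C3-O7 and N8-C1. O7 stays on C1, and with the carbonyl oxygen this makes carbon dioxide. What remains is the open chain of N8, N6 and C3, with a triple bond between N6 and C3, a positive formal charge on N6 and a negative one on N8.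

The forecaster reasoned that the lone pair on N6 would push into C3-N6 as C3-O7 stretches. It reasoned that the aryl ring would spread the developing cationic character at C3. The forecaster expected C3-O7 to run ahead for those two reasons. The forecaster argued that N8-C1 would resist stretching, because nitrogen lone pair donation into the carbonyl should give it partial double bond character. The forecaster pictured a saddle point with C3-O7 far along and N8-C1 only moderately lengthened.

In the forecaster's view the ring would enjoy delocalization, and the dipole on the right would be a high-energy species. The forecaster concluded that the electronic reaction energy should be uphill, and that the barrier should sit above it. It put a figure on the barrier from the strong heating it thought the step would need. Because the step should be endothermic on the electronic surface, the forecaster expected a transition state resembling the products, hence a late one.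

Now we turn to the calculation, beginning with the ring bond to O7. We begin from a C3-O7 distance of 1.36 Å at the reactant end of the path, and the optimised saddle point has a C3-O7 distance of 2.47 Å at the transition state. The forecast of 2.10 Å for C3-O7 came out 0.37 Å too short. The other ring bond starts out with an N8-C1 distance of 1.38 Å at the reactant end of the path, and the saddle point has an N8-C1 distance of 1.66 Å at the transition state. The forecast of 1.75 Å for N8-C1 came out 0.09 Å too long, which counts as a hit.

How high is all this on the energy scale? Unless something else is named, an energy here is an electronic energy at ωB97M-V/def2-TZVP on geometries from B3LYP-D3(BJ)/def2-SVP in the gas phase, and a barrier is counted from the minimum at the reactant end of the path. We take the balance of the step to begin with: the calculation arrives at a reaction energy in electronic energy between the minima at the two ends of the path at ωB97M-V/def2-TZVP//B3LYP-D3(BJ)/def2-SVP in the gas phase that comes to 49.2 kcal/mol. Then comes the climb. On the geometries optimised at B3LYP-D3(BJ)/def2-SVP, the saddle point's and those of the minima on both sides, the barrier in electronic energy above the minimum at the reactant end of the path in the gas phase comes to 55.3 kcal/mol at B3LYP-D3(BJ)/def2-SVP, 56.1 kcal/mol at B3LYP/6-31G(d), 60.4 kcal/mol at M06-2X/def2-TZVP, 61.4 kcal/mol at PBE0-D3(BJ)/def2-SVP and 61.8 kcal/mol at ωB97M-V/def2-TZVP. The blind forecast of 38.0 kcal/mol for the barrier in electronic energy above the minimum at the reactant end of the path at ωB97M-V/def2-TZVP//B3LYP-D3(BJ)/def2-SVP in the gas phase came out 23.8 kcal/mol too low.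

What remains is the look of the saddle point. By bond order is meant the Wiberg bond order in the IAO basis, by charge the IAO charge, at B3LYP-D3(BJ)/def2-SVP. Oxygen O7 is a good atom to watch, and we go from O7 with a charge of -0.31 e at the reactant end of the path to O7 with a charge of -0.53 e at the transition state. For the two ring bonds, the bond order of C3-O7 at the transition state, 0.12, is smaller than that of N8-C1, 0.62. Elsewhere in the framework we find a C3-N6 bond order of 2.21 at the transition state, a C1-O7 bond order of 1.58 and an N6-N8 bond order of 1.27. The path runs in one stage. C3-O7 has covered 89% of the way to its product bond order at the transition state, and N8-C1 has covered 47% of the way to its product bond order. On average the two breaking bonds stand at 68% of their change in bond order. The blind forecast that the transition state would be late holds: the transition state is late.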